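`C[C:2]1=[C:3](F)[CH2:8][S:9](=O)(=O)[CH2:1]1`

The question is what exchanging the fluoro group on C3 for a 4-bromophenyl group does to the loss of sulfur dioxide from the ring. As drawn, `C[C:2]1=[C:3](F)[CH2:8][S:9](=O)(=O)[CH2:1]1` carries a methyl group on C2 and the fluoro group on C3, and `C[C:2]1=[C:3](c2ccc(Br)cc2)[CH2:8][S:9](=O)(=O)[CH2:1]1` carries the 4-bromophenyl group on that same C3, with everything else unchanged. For the fluoro member the labelled step is `C[C:2]1=[C:3](F)[CH2:8][S:9](=O)(=O)[CH2:1]1>>C[C:2]([C:3](F)=[CH2:8])=[CH2:1].O=[S:9]=O`. Two bonds break, C8-S9 and C1-S9, and sulfur dioxide leaves with S9. C8-C3 rises to a double bond, C2-C1 rises to a double bond, and C3-C2 drops to a single bond. The varied group stands on C3, an atom bonded directly to C8 and joined to C1 through C2. It sits on neither carbon that loses its bond to S9.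

Two things are open. How high is the barrier with each group? And at the transition state, how do C8-S9 and C1-S9 compare between the two members?

For the energies, barriers are counted from the reactant at its lowest located minimum; unless something else is named they are given in electronic energy, in the gas phase, at ωB97M-V/def2-TZVP//B3LYP-D3(BJ)/def2-SVP. Going from the fluoro member to the 4-bromophenyl member raises the barrier in electronic energy above the reactant at its lowest located minimum at ωB97M-V/def2-TZVP//B3LYP-D3(BJ)/def2-SVP in the gas phase by 1.1 kcal/mol, from 33.9 kcal/mol to 35.0 kcal/mol.

For what follows, charges are IAO charges and bond orders are Wiberg bond orders in the IAO basis, at B3LYP-D3(BJ)/def2-SVP. As to where the two saddle points stand on the path, the transition state is central in both members. C3 is bonded to C8, and the next question is what length C8-S9 has in each member. C8-S9 at the transition state of the fluoro member, 2.22 Å, is longer than that bond at the transition state of the 4-bromophenyl member, 2.17 Å. The other breaking bond, C1-S9, ends at C1, the carbon joined to C3 through C2. How long is it in each member? C1-S9 at the transition state of the 4-bromophenyl member, 2.44 Å, is longer than that bond at the transition state of the fluoro member, 2.35 Å. How do the two bonds stand against each other inside one transition state? C1-S9 at the transition state of the fluoro member, 2.35 Å, is longer than C8-S9, 2.22 Å, and C1-S9 at the transition state of the 4-bromophenyl member, 2.44 Å, is longer than C8-S9, 2.17 Å.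

C8 is the carbon beside the varied group, and its charge is the next thing to read. The charge on C8 at the transition state of the fluoro member, -0.39 e, is more negative than that at the transition state of the 4-bromophenyl member, -0.35 e. Elsewhere among the reacting atoms, the two members are about the same in the charge on C1 and the charge on S9, all at the transition state.

Where does the step end for each group? The reaction energy in electronic energy between the separate, relaxed molecules of the two sides at ωB97M-V/def2-TZVP//B3LYP-D3(BJ)/def2-SVP in the gas phase for the fluoro member, 15.1 kcal/mol, is lower than that for the 4-bromophenyl member, 19.1 kcal/mol. Beside the first pair of barriers stands a second pair: the barrier in electronic energy above the reactant at its lowest located minimum at B3LYP-D3(BJ)/def2-SVP in the gas phase for the fluoro member, 20.0 kcal/mol, and that for the 4-bromophenyl member, 20.4 kcal/mol, are about the same.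

Which C1-S9 distance at the transition state goes with which barrier?

In this pair the lower barrier in electronic energy above the reactant at its lowest located minimum at ωB97M-V/def2-TZVP//B3LYP-D3(BJ)/def2-SVP in the gas phase goes with the shorter C1-S9 distance at the transition state.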